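`Clc1ccc([C:3]#[N+:7][S-:9])cc1.C[C:1](C=O)=[CH2:8]`

The dipole in both reactions is a nitrile sulfide, with the chain C3, N7, S9, and its partner is the alkene `[CH2:8]=[C:1](C)C=O`. C1 of that alkene carries a methyl group and an aldehyde group, and C8 is a methylene end. Two new bonds are drawn, C3-C1 and S9-C8. Both products, `C[C@@:1]1(C=O)[CH2:8][S:9][N:7]=[C:3]1c1ccc(Cl)cc1` and `COC(=O)CC1=NSC[C@]1(C)C=O`, hold a five-membered ring.

What is changed? Only the group on C3, an atom that gains a bond. The 4-chlorophenyl member `[S-][N+]#Cc1ccc(Cl)cc1` has an aryl ring there, and the (methoxycarbonyl)methyl member `COC(=O)CC#[N+][S-]` has a methylene carrying an ester group.

What should that change do to the barrier? The forecaster reasoned that the flat aryl ring would be conjugated with the dipole and would stabilise the reactant. It expected that bending at C3 would disrupt this overlap on the way to the transition state. The forecaster judged that the ester-bearing methylene would be unconjugated with the dipole and would not resist distortion. It concluded that the (methoxycarbonyl)methyl member should have the lower barrier, and it guessed a size for the gap.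

Energies are given in electronic energy at ωB97M-V/def2-TZVP//B3LYP-D3(BJ)/def2-SVP in the gas phase, unless something else is named, and a barrier is counted from the separated molecules. The blind forecast that the (methoxycarbonyl)methyl member would have the lower barrier holds: the barrier in electronic energy above the separated molecules at ωB97M-V/def2-TZVP//B3LYP-D3(BJ)/def2-SVP in the gas phase for the 4-chlorophenyl member, 5.7 kcal/mol, is higher than that for the (methoxycarbonyl)methyl member, 2.8 kcal/mol. On the size of the difference, the blind forecast of 2.0 kcal/mol for the gap by which the (methoxycarbonyl)methyl member would lie below the other, both barriers taken in electronic energy above the separated molecules at ωB97M-V/def2-TZVP//B3LYP-D3(BJ)/def2-SVP in the gas phase, came out 0.9 kcal/mol too small, which counts as a hit.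

Read from one member to the other, the barrier in electronic energy above the separated molecules at ωB97M-V/def2-TZVP//B3LYP-D3(BJ)/def2-SVP in the gas phase of the 4-chlorophenyl member lies 2.9 kcal/mol above that of the (methoxycarbonyl)methyl member.

What happens at the atom that carries the change? The bond orders are of Wiberg's kind, in the IAO basis, at B3LYP-D3(BJ)/def2-SVP. The optimised structures have lengths of 2.36 Å for C3-C1 and 2.43 Å for S9-C8 at the transition state of the 4-chlorophenyl member, and lengths of 2.34 Å for C3-C1 and 2.49 Å for S9-C8 at the transition state of the (methoxycarbonyl)methyl member. For the bond at the changed atom, the two members are about the same in the C3-C1 distance and the share of its change in bond order that C3-C1 has made, all at the transition state. The transition state is early in both members.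

What of the other new bond, at the sulfur end of the dipole? S9-C8 at the transition state of the (methoxycarbonyl)methyl member, 2.49 Å, is longer than that bond at the transition state of the 4-chlorophenyl member, 2.43 Å. In bond order, S9-C8 stands at 43% of its change in bond order at the transition state of the 4-chlorophenyl member, while S9-C8 stands at 38% of its change in bond order at the transition state of the (methoxycarbonyl)methyl member.

Where does the step end? The reaction energy in electronic energy between the separate, relaxed molecules of the two sides at ωB97M-V/def2-TZVP//B3LYP-D3(BJ)/def2-SVP in the gas phase for the (methoxycarbonyl)methyl member, -50.4 kcal/mol, is lower than that for the 4-chlorophenyl member, -46.5 kcal/mol.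

Does the S9-C8 distance at the transition state go along with the barrier in this pair?

In this pair the lower barrier in electronic energy above the separated molecules at ωB97M-V/def2-TZVP//B3LYP-D3(BJ)/def2-SVP in the gas phase goes with the longer S9-C8 distance at the transition state.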